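`O=C1CC[N+:5](=[CH2:6])[N-:9]1.Cl[C:3]#[CH:1]`

Student: When this ring with its two charged nitrogens meets the chlorine-bearing alkyne, what happens bond by bond, and how high is the climb?

Tutor: Good question, and we will take it slowly. Two new bonds have to form, C6-C1 and N9-C3, in this reaction: `O=C1CC[N+:5](=[CH2:6])[N-:9]1.Cl[C:3]#[CH:1]>>O=C1CC[N:5]2[CH2:6][CH:1]=[C:3](Cl)[N:9]12`. Nothing is drawn as breaking. C6-N5 drops to a single bond, and C1-C3 is drawn triple on the left and double on the right.

Now read the left side with care. `[CH2:6]=[N+:5]1CCC(=O)[N-:9]1` is a five-membered ring made of a carbonyl carbon, two methylene carbons and two adjacent nitrogens. N5 carries the positive formal charge and a double bond to the methylene carbon C6, which stands outside the ring. N9 carries the negative formal charge and is bonded to N5 and to the carbonyl carbon. C6, N5 and N9 thus form a chain of three atoms, and its two ends are the atoms that take the new bonds. The other molecule, `[CH:1]#[C:3]Cl`, has two carbons joined by a triple bond: C3 bears the chlorine and C1 bears the hydrogen. C6 joins C1, and N9 joins C3.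

On the right, `O=C1CC[N:5]2[CH2:6][CH:1]=[C:3](Cl)[N:9]12` has a second five-membered ring, which shares the nitrogen-nitrogen bond with the original ring. Follow the new ring round by its atoms: N5, C6, C1, C3, N9, and back to N5. The hydrogen stays on C1 and the chlorine on C3, and both formal charges are gone.

The step drawn here, read from left to right, is a 1,3-dipolar cycloaddition of an azomethine imine to an alkyne.

Now we can walk along the path. What follows is electronic energy at B3LYP-D3(BJ)/def2-SVP in the gas phase, with each barrier counted from the complex of the two partners, wherever nothing else is named. Bond orders are Wiberg bond orders in the IAO basis. The path has a single stage.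

Where does the transition state lie? The transition state comes at 31% of the stretch of the path in which the bonds change. Take C6 and C1, and N9 and C3, at that point: once 31% of the stretch of the path in which the bonds change lies behind, the electronic energy at B3LYP-D3(BJ)/def2-SVP in the gas phase has come to 11.5 kcal/mol above the complex of the two partners; C6-C1 measures 2.22 Å (bond order 0.32), N9-C3 measures 2.37 Å (0.21).

How high is the barrier? The calculation gives a barrier of 11.5 kcal/mol at B3LYP-D3(BJ)/def2-SVP in the gas phase, in electronic energy, above the complex of the two partners. Beside it stands a barrier of 14.1 kcal/mol at ωB97M-V/def2-TZVP//B3LYP-D3(BJ)/def2-SVP in the gas phase, in electronic energy, above the complex of the two partners.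

How far have the two forming bonds come at the transition state? The two forming bonds have made 25% of their change in bond order at the transition state, on average: by that measure (under 40% early, over 60% late) it is early; where it lies on the way, in per cent of the stretch, is another measure.

Now turn again to C6-C1 and N9-C3: once 99% of the stretch of the path in which the bonds change lies behind, the electronic energy at B3LYP-D3(BJ)/def2-SVP in the gas phase has come to 46.6 kcal/mol below the complex of the two partners; C6-C1 measures 1.53 Å (bond order 0.99), N9-C3 measures 1.51 Å (0.98). The point at 99% of that stretch is not the path's end: its energy stands 10.7 kcal/mol above the minimum at the product end of the path. The step as a whole has a -57.3 kcal/mol reaction energy at B3LYP-D3(BJ)/def2-SVP in the gas phase, in electronic energy, between the minima at the two ends of the path.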